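`Cl[C:9]([CH:6]=[CH2:7])=[CH2:8].COC(=O)[C:1](CO)=[CH2:2]`

What happens to the barrier of this ring closure when the hydroxymethyl group on C1 is replaced by fluorine?

Let us start with the drawing, before any energy comes in. The hydroxymethyl member is `Cl[C:9]([CH:6]=[CH2:7])=[CH2:8].COC(=O)[C:1](CO)=[CH2:2]>>COC(=O)[C@:1]1(CO)[CH2:8][C:9](Cl)=[CH:6][CH2:7][CH2:2]1`. The diene is `[CH2:7]=[CH:6][C:9](=[CH2:8])Cl`, with its chlorine on C9, and C9 lies next to the diene end C8. Its partner is `[CH2:2]=[C:1](CO)C(=O)OC`, and in the fluoro member that partner becomes `[CH2:2]=[C:1](F)C(=O)OC`. The diene stays the same in both members. In each partner, C1 carries the ester group and the group that we vary, while C2 is a bare methylene end. Two bonds form, C7-C2 and C8-C1, and they close a six-membered ring. The varied group therefore stands directly on an atom that gains a bond.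

A forecaster looked at these structures with no numbers to hand. The forecaster reasoned that fluorine would keep the alkene short of electrons and would let C1 pyramidalize with ease. The forecaster pictured the hydroxymethyl group as a weak donor that would also take up room at the carbon becoming quaternary. The forecaster concluded that the fluoro member would reach its transition state more easily and that the hydroxymethyl member would carry a penalty from both effects.

What follows is electronic energy at ωB97M-V/def2-TZVP on geometries from B3LYP-D3(BJ)/def2-SVP in the gas phase wherever nothing else is named, with each barrier counted from the separated molecules. The blind forecast that the fluoro member would have the lower barrier does not hold: the barrier in electronic energy above the separated molecules at ωB97M-V/def2-TZVP//B3LYP-D3(BJ)/def2-SVP in the gas phase for the hydroxymethyl member, 18.3 kcal/mol, is lower than that for the fluoro member, 19.4 kcal/mol. On the size of the gap, the blind forecast of 2.5 kcal/mol for the gap by which the fluoro member would lie below the other, both barriers taken in electronic energy above the separated molecules at ωB97M-V/def2-TZVP//B3LYP-D3(BJ)/def2-SVP in the gas phase, came out 3.6 kcal/mol too large. Setting the two members side by side, the barrier in electronic energy above the separated molecules at ωB97M-V/def2-TZVP//B3LYP-D3(BJ)/def2-SVP in the gas phase of the hydroxymethyl member lies 1.1 kcal/mol below that of the fluoro member.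

Now we can look inside the transition states. The varied group stands on C1. The bond to ask about next is C8-C1. C8-C1 at the transition state of the hydroxymethyl member, 2.48 Å, is longer than that bond at the transition state of the fluoro member, 2.42 Å. Within each member, we can set that bond beside C7-C2: C7-C2 at the transition state of the hydroxymethyl member, 2.12 Å, is shorter than C8-C1, 2.48 Å, and C7-C2 at the transition state of the fluoro member, 2.13 Å, is shorter than C8-C1, 2.42 Å.

Lengths are one measure, and bond orders are another. By bond order is meant the Wiberg bond order in the IAO basis, at B3LYP-D3(BJ)/def2-SVP. On that measure and on one of the distances, the two members are about the same in the C7-C2 distance, the share of its change in bond order that C7-C2 has made and the share of its change in bond order that C8-C1 has made, all at the transition state. As for the place of the saddle point on the path, the transition state is early in both members.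

Then we can ask where the step ends: the reaction energy in electronic energy between the separate, relaxed molecules of the two sides at ωB97M-V/def2-TZVP//B3LYP-D3(BJ)/def2-SVP in the gas phase for the hydroxymethyl member, -48.7 kcal/mol, is higher than that for the fluoro member, -50.3 kcal/mol. Finally, for the two barriers at the geometry's own level, the barrier in electronic energy above the separated molecules at B3LYP-D3(BJ)/def2-SVP in the gas phase for the hydroxymethyl member, 10.0 kcal/mol, is lower than that for the fluoro member, 13.0 kcal/mol.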